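`c1cc[c:3]2[c:8](c1)[C@H:7](c1ncco1)[CH2:11]2>>c1cc[c:3](=[CH2:11])/[c:8](=[CH:7]/c2ncco2)c1`

`C1CC([C@H:7]2[c:8]3[cH:2][cH:1][cH:6][cH:4][c:3]3[CH2:11]2)C1>>C1CC(/[CH:7]=[c:8]2\[cH:2][cH:1][cH:6][cH:4][c:3]2=[CH2:11])C1`

One class holds both reactions shown: taken from left to right as drawn, either one is an electrocyclic ring opening of a cyclobutene.

In the oxazol-2-yl member and the cyclobutyl member alike, the left-hand side is a benzene ring fused to a four-membered ring of C3, C8, C7 and C11, with C3 and C8 shared by the two rings. C11 is a methylene carbon bonded to C3, and C7 is a saturated carbon bonded to C8 and carrying one hydrogen. The right-hand side of each member is a six-membered carbon ring with two exocyclic double bonds on neighbouring ring atoms, C3 and C8. Between the two sides, C11-C7 breaks, so the fused four-membered ring is gone. C11-C3 rises to a double bond, which makes C11 a methylene end. C8-C7 rises to a double bond. C8-C3 drops to a single bond. The one group that is changed stands on C7 on both sides, directly on an atom whose bonds change. In the oxazol-2-yl member it is a five-membered ring of three carbons, one nitrogen and one oxygen, attached through the carbon between nitrogen and oxygen. In the cyclobutyl member it is a saturated four-membered carbon ring, attached through one of its carbons.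

The level B3LYP-D3(BJ)/def2-SVP and electronic energy are common to the four reaction energies; the four numbers rest on the structures optimised in the gas phase; a difference of 1.0 kcal/mol or less is too close to call; above that, the lower reaction energy is the more negative or less positive one; right-hand side less left-hand side, taken between the reactant and the product, each at its lowest located minimum: that is either member's reaction energy.

For the reaction energy in the gas phase the calculation returns 6.9 kcal/mol for the oxazol-2-yl member and 14.5 kcal/mol for the cyclobutyl member; the oxazol-2-yl member's reaction energy is the lower of the two, by 7.6 kcal/mol.

The oxazol-2-yl member has a reaction energy of 7.2 kcal/mol in a conductor-like polarizable continuum model of toluene, the cyclobutyl member one of 14.0 kcal/mol, so that the oxazol-2-yl member lies 6.8 kcal/mol lower.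

Run the cyclobutyl member's reaction forwards and the oxazol-2-yl member's backwards, on paper: the energy of that exchange is the cyclobutyl member's reaction energy less the oxazol-2-yl member's.

From the gas phase to the conductor-like model of toluene, +0.3 kcal/mol is the shift of the oxazol-2-yl member's reaction energy and -0.5 kcal/mol that of the cyclobutyl member's; the difference between the two changes by 0.8 kcal/mol, from +7.6 kcal/mol to +6.8 kcal/mol.

For 177 pairs from 120 reactions of the class, a pair's difference changes by a median of 0.2 kcal/mol, against 0.4 kcal/mol for a reaction energy alone, both as sizes; in eight pairs out of ten the change is 0.4 kcal/mol or less; 114 pairs can be ranked in the gas phase, and in the conductor-like model of toluene the ranking is unchanged in 108, reversed in none and lost, as too close, in 6; this pair is part of that count.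

If a further pair from the class is to be judged, the difference in the conductor-like model of toluene can be put equal to the one in the gas phase, a rule that is off by 0.4 kcal/mol or less eight times out of ten; in 108 of the 114 ranked pairs the lower member stays the same; one reaction energy alone shifts by 0.4 kcal/mol in the median, at least double the 0.2 kcal/mol of a difference; what is measured is the change of medium, not the error of the continuum model.

This pair: a change of 0.8 kcal/mol in the difference, outside the 0.4 kcal/mol that covers eight pairs in ten; the ranking is the same both times: the oxazol-2-yl member lies lower in the gas phase and in the conductor-like model of toluene.

How often such an estimate holds was counted on some computed cases of the class; for further cases it may hold less often.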